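`CC[N+:4](=[CH2:9])[O-:2].FC(F)(F)[C:7]#[C:3]C(F)(F)F`

How far along its path does the saddle point of this step lie, and where does that place the step among the steps of its class?

The ring of reacting atoms at the saddle point has five atoms, C9, N4, O2, C3 and C7, and they come from the two molecules of the reaction `CC[N+:4](=[CH2:9])[O-:2].FC(F)(F)[C:7]#[C:3]C(F)(F)F>>CC[N:4]1[CH2:9][C:7](C(F)(F)F)=[C:3](C(F)(F)F)[O:2]1`. The step drawn here, read from left to right, is a 1,3-dipolar cycloaddition of a nitrone to an alkyne.

The nitrone `CC[N+:4](=[CH2:9])[O-:2]` brings three of the five atoms: the methylene end C9, the nitrogen N4 and the oxygen O2. N4 carries a positive formal charge and O2 a negative one. C9 is joined to N4 by a double bond, and O2 is joined to N4 by a single bond. Besides C9 and O2, N4 holds one further substituent, an ethyl group, attached through its methylene carbon. C9 carries two hydrogens and no other group, and O2 is bonded to N4 alone.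

The alkyne `FC(F)(F)[C:7]#[C:3]C(F)(F)F` brings the other two atoms, C7 and C3, joined by a triple bond. Each of them carries one trifluoromethyl group, and these are the only substituents, so the two ends of the alkyne bear the same group. This molecule has no formal charges.

Two bonds form and none breaks as drawn. C9-C7 forms between the methylene end of the nitrone and one alkyne carbon. O2-C3 forms between the oxygen and the other alkyne carbon. Each new bond joins an atom of the nitrone to an atom of the alkyne, and C9 and O2 are the two ends of the three-atom unit of the nitrone, so a ring closes. C9-N4 drops to a single bond, and C7-C3 drops to a double bond. N4-O2 is drawn single on both sides.

The product is `CC[N:4]1[CH2:9][C:7](C(F)(F)F)=[C:3](C(F)(F)F)[O:2]1`, and it has no formal charges. Its ring has five atoms: N4, C9, C7, C3 and O2. In this ring N4 still bears the ethyl group, C9 is a methylene between N4 and C7, C7 and C3 each bear a trifluoromethyl group at the two ends of the ring double bond, and O2 links C3 to N4. Nothing leaves: the product holds every atom of the two reactants.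

Counted from the complex of the two partners, the energies are electronic, at B3LYP-D3(BJ)/def2-SVP in the gas phase; how far a bond has come is measured by the share made of its change in Wiberg bond order from end to end of the path. This step's barrier is 6.3 kcal/mol and its reaction energy -48.1 kcal/mol. The saddle point in numbers: C9-C7 2.25 Å (bond order 0.29) and O2-C3 2.06 Å (bond order 0.32). 27%: so far, on the mean, the two forming bonds have come at the saddle point; over 223 steps of the class, computed alike, the median is 31%, and the middle eight tenths run from 28% to 33%: this step lies at the lower edge of that span, within a point of its end. Of these steps the half with a reaction energy of -43.3 kcal/mol or under has its saddle points at a median of 29%, the other half at 32%: in this class the bonds have come less far at the saddle points of the more downhill steps; this step is of the more downhill half. Three classes, computed alike and ordered by their median reaction energies, each with that median and, behind it, the median of how far the bonds have come at its saddle points: this step's own class, 223 steps: -43.3 kcal/mol, 31%; 43 steps of the kind a 4 pi electrocyclic ring closure of a pentadienyl cation: -19.5 kcal/mol, 29%; 382 steps of the kind an azide-tetrazole ring closure: +0.9 kcal/mol, 36%. Eight of ten or more of the steps of this step's class keep within 3 points of its median; allow for as much on a next step of the class; less far the more downhill that next step is. At the more reliable ωB97M-V/def2-TZVP the median reaction energy for the azide-tetrazole ring closure would be about -5 kcal/mol in place of +0.9 kcal/mol, so over half of the steps counted for it are downhill, not uphill.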